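In the reaction as drawn, one reacting carbon carries a methylthio group and a methyl group, and every other reacting carbon carries hydrogen: `[cH:1]1[cH:8][n:9][n:2][cH:5][n:10]1.CS[C:4](C)=[CH2:6]>>CS[C@:4]1(C)[C@@H:5]2[N:2]=[N:9][C@@H:8]([CH:1]=[N:10]2)[CH2:6]1`. The step drawn here, read from left to right, is a Diels-Alder reaction of an azine with an alkene. The azine `[cH:1]1[cH:8][n:9][n:2][cH:5][n:10]1` is a six-membered ring of three carbons and three nitrogens, and each ring carbon bears one hydrogen. Around the ring, C1 is bonded to C8, C8 to N9, N9 to N2, N2 to C5, C5 to N10, and N10 back to C1. N9 and N2 are neighbours, N10 stands between C1 and C5, and C5 lies between two nitrogens, N2 and N10. The alkene `[CH2:6]=[C:4](C)SC` has its double bond between C6 and C4: C6 is a methylene end, and C4 bears the methyl group and the methylthio group, attached through sulfur. Two bonds form. C8-C6 forms, linking the methylene end to a ring carbon next to N9, and C5-C4 forms, linking the substituted alkene carbon to the ring carbon between the two nitrogens. C6-C4 drops to a single bond. In the azine ring, C8-N9, N2-C5, C1-C8 and C5-N10 each drop to a single bond, while N9-N2 and C1-N10 each rise to a double bond. The product `CS[C@@:4]1(C)[CH2:6][C@@H:8]2[CH:1]=[N:10][C@H:5]1[N:2]=[N:9]2` is bicyclic, with C5 and C8 as bridgeheads joined by three bridges of two atoms each: N2 and N9, N10 and C1, C4 and C6. C5 and C8 each keep one hydrogen, C4 now bears four single-bonded neighbours, and C6 is a methylene group between C4 and C8. Barriers from the separated molecules, in electronic energy, in the gas phase, on geometries optimised at B3LYP-D3(BJ)/def2-SVP. The barrier of this step: 23.4 kcal/mol at M06-2X/def2-TZVP; 23.9 kcal/mol at ωB97M-V/def2-TZVP; the move, +0.5 kcal/mol. Over 221 steps of the class, computed alike, that change has a median of +0.3 kcal/mol; its middle eight tenths run from -0.1 kcal/mol to +0.6 kcal/mol: this step lies inside that span. A small median move, +0.3 kcal/mol: on a next step of this class computed alike allow for 0.4 kcal/mol around the barrier at M06-2X/def2-TZVP with the median added: so near the sum came to the barrier at ωB97M-V/def2-TZVP in eight of ten or more of these steps. Tried on this step: 23.7 kcal/mol expected, 23.9 kcal/mol found at ωB97M-V/def2-TZVP: off by 0.2 kcal/mol, inside the allowance.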